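I look at the reactant, `[H]/N=[C:3](/C)[O:4][CH:1]1N[CH2:9]1`, and retell what the forecaster thought on seeing it. The forecaster pictured one motion in which the methylene carbon would shift from the ring carbon to the imidate carbon. The forecaster reasoned that the four reacting atoms would close a small cycle at the transition state. To the forecaster such a four-center shift should be costly, because the orbitals could overlap only poorly. It reasoned that opening the three-membered ring would give something back, so the barrier should come out somewhat reduced. On position, the forecaster argued that a strongly favourable reaction energy would pull the transition state toward the reactant. It reasoned also that both breaking bonds would have to be stretched before the new carbon-carbon contact could count, so it guessed a central transition state. The forecaster expected the ring bond to be stretched further than the carbon-oxygen bond.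

Now I read the structures myself. In the reactant, O4 bridges C3 and C1. C1 sits in a three-membered ring with a nitrogen and C9. The product is `[H]/N=[C:3](/C)[CH2:9]N[CH:1]=[O:4]`. There C9 is bonded to C3, and C1 carries O4 as a formyl group on nitrogen. I list the changes. C9-C1 breaks. C3-O4 breaks. C9-C3 forms. C1-O4 rises to a double bond. The reacting atoms C3, O4, C1 and C9 make a ring of four atoms.

What does the saddle point look like? I take the geometry. The calculation gives C9-C1 at 1.69 Å and C3-O4 at 2.06 Å and C9-C3 at 2.31 Å at the transition state.

Next I want bond orders. A word on what they mean: the charges are IAO charges and the bond orders are of Wiberg's kind, in the IAO basis, at B3LYP-D3(BJ)/def2-SVP on the data set's geometries. The calculation gives a C9-C1 bond order of 0.58 at the transition state and a C3-O4 bond order of 0.23. The new bond shows a C9-C3 bond order of 0.23. The carbonyl in the making shows a C1-O4 bond order of 1.25.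

How far has each bond come? On the two breaking bonds: C9-C1 has made 40% of its change in bond order, and C3-O4 has made 78% of its change in bond order. On the forming bond: C9-C3 has made 23% of its change in bond order. I set the pairs side by side. At the transition state, C9-C1 is less advanced than C3-O4. At the transition state, C9-C3 is less advanced than C9-C1. As an overall figure, on average the three forming and breaking bonds stand at 47% of their change in bond order at the transition state.

I check the charges across the four atoms. The calculation puts -0.27 e on C9 and 0.36 e on C3. It puts -0.60 e on O4 and 0.28 e on C1.

Now I need energies. The convention comes in here: energies are given in electronic energy at B3LYP-D3/TZVP in the gas phase, unless something else is named, and a barrier is counted from the reactant as the data set optimised it on its own. The saddle point and the energies, at B3LYP-D3/TZVP, come from the RGD1 data set, which assigned the saddle point to this reaction with a trained classifier and reports no path followed from it at a DFT level; ours, on the data set's geometries, are the bond orders and charges, at B3LYP-D3(BJ)/def2-SVP. The data set lists this step in the opposite direction: the side told here as the reactant is the one that it lists as the product, and the barrier told here is counted from the data set's own energies of the saddle point and of that side.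

How high is the saddle point? The calculation gives a 69.7 kcal/mol barrier in electronic energy at B3LYP-D3/TZVP in the gas phase (above the reactant as the data set optimised it on its own). Where does the product lie? The calculation gives a reaction energy in electronic energy at B3LYP-D3/TZVP in the gas phase (between the molecules of the two sides, each as the data set optimised it on its own) that comes to -38.8 kcal/mol. For the way back, the calculation gives a reverse barrier in electronic energy at B3LYP-D3/TZVP in the gas phase (above the product as the data set optimised it on its own) that comes to 108.5 kcal/mol.

I go through the items one at a time. On the barrier: the blind forecast of 45.0 kcal/mol for the barrier in electronic energy at B3LYP-D3/TZVP in the gas phase (above the reactant as the data set optimised it on its own) was 24.7 kcal/mol too low. On the position of the transition state: the blind forecast that the transition state would be central holds: the saddle point is central. On the ring bond: the blind forecast of 2.15 Å for C9-C1 at the transition state was 0.46 Å too long. On the carbon-oxygen bond: the forecast of 1.95 Å for C3-O4 was 0.11 Å too short, which counts as a hit.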